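Bonds form and break around a single palladium centre in the step drawn here: `[Pd:6]([Br:5])(<-[P:7](c1ccccc1-c1ccccc1)(C(C)(C)C)C(C)(C)C)[C@H:1](C(OC)=[O:2])[CH2:3]c1c(cc(cc1)C(F)(F)F)[NH:9]C(=O)[NH:8]c1nc2ccccc2s1>>[PdH:6]<-1([Br:5])(<-[P:7](c2ccccc2-c2ccccc2)(C(C)(C)C)C(C)(C)C)<-[CH:1](=[CH:3]1c1c(cc(cc1)C(F)(F)F)[NH:9]C([NH:8]c1sc2ccccc2n1)=O)C(OC)=[O:2]`. By the drawing, Pd6-H3 forms, and C3-H3 breaks; C3 joins Pd6 as part of the bound alkene. The step is the loss of a beta hydrogen from a palladium alkyl to the metal. The alkyl chain on the metal is short: C1 carries a methyl ester, and its neighbour C3 carries H3 and an aryl ring with a trifluoromethyl group. The neural network potential OrbMol v2 provided the energies and geometries. At the start Pd6 bears a biphenylyl di-tert-butylphosphine and bromide. A urea hangs from the aryl ring, with H9 on the nitrogen at the ring and H8 on the nitrogen at the benzothiazole. This is one step of the cycle, from a complex taken as already formed.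

The drawing leaves several matters open. What does H3 touch at the start, beyond its own carbon? Though it is not drawn, at the start H3 and C3 are already held by Pd6, an agostic contact. Which groups face each other across the metal, and does the ligand set reorganise during the step? At the start C1 stands across Pd6 from P7, at the end the former H3 from Br5; forms with the ligands rearranged were left out. How do the ester and the aryl ring lie around the new alkene? The bound alkene ends with its two groups on opposite sides of the double bond. Does the urea keep its hold on the ester oxygen O2 along the way? H9···O2 runs from 2.1 Å through 2.7 Å in the transition state to 3.5 Å. H8···O2 is 2.3 Å before the step, 2.3 Å at the saddle point and 2.9 Å after the step.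

The geometry along the path begins with the travelling hydrogen. Before the step C3-H3 is 1.16 Å, at the transition state 1.71 Å. Pd6-H3 is 1.54 Å in the transition state and 1.51 Å after the step. At the transition state the angle C3-H3-Pd6 is 86°, after the step 72°. The carbon atoms of the future alkene come next. Before the step Pd6-C3 is 2.38 Å, at the saddle point 2.22 Å. Pd6-C1 goes from 2.00 Å through 2.13 Å at the transition state to 2.26 Å. C1-C3 passes from 1.50 Å before the step to 1.41 Å at the transition state and to 1.37 Å after the step. The ligands that stay on the metal complete the picture. Before the step Pd6-P7 is 2.46 Å, at the transition state 2.35 Å, after the step 2.30 Å. Pd6-Br5 runs from 2.45 Å before the step to 2.50 Å at the saddle point and to 2.54 Å after the step.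

The energies rest on a stated footing. OrbMol v2 imitates ωB97M-V/def2-TZVPD, and a small network taught at this level on like steps corrected its electronic energies. Zero-point energy is left out of the electronic energies, and a hydrogen moves in this step. Energies are gas-phase electronic energy, counted from the first minimum. The path crosses a saddle point 7.9 kcal/mol above the start. A single starting conformer stands behind the barrier. Counted from the start, the final form is 6.8 kcal/mol higher. In one direction, forward or back, the barrier is near the error of the method.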